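I start with what is drawn. The diene is `CO/[CH:6]=[CH:7]/[CH:5]=[CH2:8]`. A methoxy group sits on C6, one terminus of the four-carbon chain, and C8 at the other terminus is a plain methylene end. The alkene is `N#C/[CH:2]=[CH:1]/C#N`, with one cyano group on C1 and one on C2, trans to each other. The product is `CO[C@@H:6]1[CH:7]=[CH:5][CH2:8][C@H:2](C#N)[C@H:1]1C#N`, a six-membered carbocycle.

Now the bonds. C8-C2 forms. C6-C1 forms. C5-C7 rises to a double bond. C8-C5 drops to a single bond, and C7-C6 and C2-C1 each drop to a single bond as well. At the transition state the reacting atoms form a ring of six atoms.

How high is the climb? The forecaster reasoned that the methoxy group pushes electron density into the diene and raises its occupied frontier orbital. It reasoned that the two cyano groups pull density out of the alkene and lower its empty frontier orbital. The forecaster expected the two orbitals to lie close in energy, so the barrier should fall below that of the unsubstituted pair. It expected no penalty from the placing of the substituents.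

What of the energy released? The forecaster reasoned that three pi bonds are traded for two sigma bonds and one pi bond, which should release much energy. It thought that conjugation lost in both partners would take some of this back.

I fix the convention: the level is ωB97M-V/def2-TZVP//B3LYP-D3(BJ)/def2-SVP in the gas phase and the energies are given in electronic energy, unless something else is named; a barrier is counted from the separated molecules. For this saddle point the calculation gives a barrier of 14.0 kcal/mol in electronic energy above the separated molecules at ωB97M-V/def2-TZVP//B3LYP-D3(BJ)/def2-SVP in the gas phase. On the climb, the blind forecast of 15.0 kcal/mol for the barrier in electronic energy above the separated molecules at ωB97M-V/def2-TZVP//B3LYP-D3(BJ)/def2-SVP in the gas phase lies 1.0 kcal/mol over the calculated value and counts as a hit. The blind forecast of -40.0 kcal/mol for the reaction energy in electronic energy between the separate, relaxed molecules of the two sides at ωB97M-V/def2-TZVP//B3LYP-D3(BJ)/def2-SVP in the gas phase lies 2.2 kcal/mol over the calculated value.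

Next I vary the level alone. I find that, keeping the structures of the saddle point and of the minima on both sides as B3LYP-D3(BJ)/def2-SVP gave them, the barrier in electronic energy above the separated molecules in the gas phase is 7.8 kcal/mol at B3LYP-D3(BJ)/def2-SVP, 7.0 kcal/mol at B3LYP-D3(BJ)/6-31G(d), 5.7 kcal/mol at PBE0-D3(BJ)/def2-SVP, 7.8 kcal/mol at PBE0-D3(BJ)/def2-TZVP and 14.0 kcal/mol at ωB97M-V/def2-TZVP. Now each shift in turn. Set against B3LYP-D3(BJ)/def2-SVP, B3LYP-D3(BJ)/6-31G(d)//B3LYP-D3(BJ)/def2-SVP moves the barrier, counted from the separated molecules, by 0.8 kcal/mol, which counts as about the same, both in electronic energy in the gas phase. With the other functional, set against B3LYP-D3(BJ)/def2-SVP, PBE0-D3(BJ)/def2-SVP//B3LYP-D3(BJ)/def2-SVP lowers the barrier, counted from the separated molecules, by 2.1 kcal/mol, both in electronic energy in the gas phase. With that functional's other basis, set against B3LYP-D3(BJ)/def2-SVP, PBE0-D3(BJ)/def2-TZVP//B3LYP-D3(BJ)/def2-SVP moves the barrier, counted from the separated molecules, by 0.0 kcal/mol, which counts as about the same, both in electronic energy in the gas phase.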